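`N[C:1](N)=[N:7][C:8](=O)[NH:9]O`

Notes to self, starting with what hangs on the reacting atoms: C1 carries two amino groups, C8 carries a carbonyl oxygen, N9 carries a hydroxyl group and one hydrogen, and N7 is bonded only to C1 and C8. As drawn, the step is `N[C:1](N)=[N:7][C:8](=O)[NH:9]O>>N[C:1](N)([N:7]=[C:8]=O)[NH:9]O`. A carbon-nitrogen bond forms, a carbon-nitrogen bond breaks, a carbon-nitrogen single bond becomes a double bond and a carbon-nitrogen double bond becomes a single bond: this step and the other members of its class, steps that start from one molecule, taken from a public data set and computed anew, share this pattern of bonds. Of a structure only the changing bonds, and which of them have an atom in common, decide on membership; 10 non-hydrogen atoms is the largest member's size. The reactant is one open-chain molecule, a guanidine carbon C1 joined by a double bond to N7, and N7 joined by a single bond to the carbonyl carbon C8. C8 also holds N9, and the stretch from N7 through C8 to N9, with its hydroxyl group, is a hydroxyurea unit. C1 and N9 stand at the two ends of the chain C1, N7, C8, N9. In the step, N9-C8 breaks and N9-C1 forms. C1-N7 drops to a single bond and C8-N7 rises to a double bond. At the saddle point, the reacting atoms C1, N7, C8 and N9 form a ring of four atoms. New in the product: C1 is a saturated carbon bearing four nitrogens, among them N9 with its hydroxyl group, and N7 and C8 with the oxygen make up an isocyanate group. The geometries come from B3LYP-D3(BJ)/def2-SVP; the barriers, electronic energies in the gas phase, count from the minimum at the reactant end of the path. From B3LYP/def2-SVP to B3LYP-D3(BJ)/def2-SVP this step's barrier goes from 35.8 kcal/mol to 35.4 kcal/mol: by -0.4 kcal/mol. For that change the class's median is -0.7 kcal/mol over 116 steps computed alike; eight of ten lie between -2.3 kcal/mol and 0.0 kcal/mol; this step lies inside that span. A median move of -0.7 kcal/mol is less than the scatter around it: the allowance counts for more than the median; the barrier at B3LYP-D3(BJ)/def2-SVP of a next step computed alike is estimated by its barrier at B3LYP/def2-SVP with the class's median added, give or take 1.6 kcal/mol: it held in eight of ten or more of these steps. Left as it stands, this step's 35.8 kcal/mol at B3LYP/def2-SVP lies 0.4 kcal/mol from its barrier at B3LYP-D3(BJ)/def2-SVP; with the median added the sum reads 35.1 kcal/mol and misses by 0.3 kcal/mol: within the allowance. The 116 steps counted include this step.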